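`CCC(=O)[C:5](=[CH2:3])[CH2:8][N+:4](C)(C)[O-:2]>>CCC(=O)[C:5]([CH2:3][O:2][N:4](C)C)=[CH2:8]`

`C[N+:4](C)([CH2:8][C:5](F)=[CH2:3])[O-:2]>>C[N:4](C)[O:2][CH2:3][C:5](F)=[CH2:8]`

Each of the two reactions drawn here, read from left to right, is a [2,3]-Meisenheimer rearrangement of an allylic amine oxide.

Same in both, the propanoyl member and the fluoro member: an uncharged amine oxide, with a formal plus charge on N4 and a formal minus charge on O2. N4 also holds two methyl groups and the methylene carbon C8. C8 is bonded to C5, and C5 is double-bonded to the terminal methylene carbon C3, so the reacting chain runs O2, N4, C8, C5, C3: five atoms. The change as drawn is the same too. The new bond C3-O2 forms, and C8-N4 breaks. C5-C8 rises to a double bond, and C3-C5 drops to a single bond. The one group that differs sits on C5: a propanoyl group, attached through its carbonyl carbon, in the propanoyl member, and a fluorine atom in the fluoro member. C5 is the middle atom of the allyl unit, so the group stands next to C3 and next to C8, one bond from each. Each product has no formal charges: N4 is a dimethylamino nitrogen bonded to O2, O2 is bonded to C3, and C8 is the new terminal methylene carbon.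

The geometries come from B3LYP-D3(BJ)/def2-SVP for both levels; two barriers that lie 1.0 kcal/mol or less apart count as too close to call; for either member a barrier is the height above the reactant at its lowest located minimum; every barrier below is an electronic energy in the gas phase. At B3LYP-D3(BJ)/def2-SVP the barrier is 10.0 kcal/mol for the propanoyl member and 11.8 kcal/mol for the fluoro member: the two lie 1.8 kcal/mol apart, and the propanoyl member has the lower barrier. At ωB97M-V/def2-TZVP one finds a barrier of 17.3 kcal/mol for the propanoyl member and of 23.9 kcal/mol for the fluoro member; the gap is 6.6 kcal/mol, and the lower barrier is the propanoyl member's. The propanoyl member's barrier moves by +7.3 kcal/mol from B3LYP-D3(BJ)/def2-SVP to ωB97M-V/def2-TZVP, the fluoro member's by +12.1 kcal/mol: the gap (the fluoro member's barrier less the propanoyl member's) goes from +1.8 kcal/mol to +6.6 kcal/mol and so moves by 4.8 kcal/mol. With 196 pairs of 103 reactions of this class counted, a barrier's move has a median size of 10.5 kcal/mol, a gap's move one of 1.1 kcal/mol, and eight of ten gaps move by no more than 2.6 kcal/mol; the order that is called at B3LYP-D3(BJ)/def2-SVP, in 110 pairs, stands at ωB97M-V/def2-TZVP in 96, is turned round in none and is too close to call in 14; this pair is among those counted. Should a further pair of this class come up, carry the gap over from B3LYP-D3(BJ)/def2-SVP to ωB97M-V/def2-TZVP unchanged and allow 2.6 kcal/mol, which covers eight cases of ten; a barrier by itself moves by 10.5 kcal/mol in the median, at least twice as far as a gap (1.1 kcal/mol); how true either level is lies outside these numbers. For this pair the gap's move is 4.8 kcal/mol: beyond the 2.6 kcal/mol that covers eight cases of ten; the pair's order holds: the propanoyl member has the lower barrier at B3LYP-D3(BJ)/def2-SVP and at ωB97M-V/def2-TZVP.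

How often such an estimate holds was counted on some computed cases of the class; for further cases it may hold less often.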